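In the scheme `FC(F)(F)c1cccc[n:6]1.Clc1ccc([C:1](=[O:9])[O:8][OH:4])cc1>>FC(F)(F)c1cccc[n+:6]1[O-:4].Clc1ccc([C:1]([OH:9])=[O:8])cc1`, a trifluoromethyl group stands on one ring carbon next to N6, the nitrogen of a six-membered ring; the other ring carbon next to N6 carries a hydrogen, and N6 has no substituent of its own. The step drawn here, read from left to right, is an oxidation of a pyridine at nitrogen to its N-oxide by a peracid. The peracid has its carbonyl carbon C1 on a benzene ring, with chlorine para to C1. C1 carries O9 as its doubly bonded oxygen and O8 as its singly bonded oxygen. O8 is joined to O4, and O4 carries H4 at the end of the chain. O4 therefore has two neighbours in the peracid, O8 and H4, and the drawing separates it from each: O4-O8 breaks and O4-H4 breaks. O4 passes from O8 to N6, and N6-O4 forms. N6 then has three neighbours, O4 and its two ring atoms, with a formal positive charge on N6 and a formal negative charge on O4. H4 passes from O4 to O9, and H4-O9 forms. At the carbonyl carbon, C1-O9 drops to a single bond and O8-C1 rises to a double bond. In the carboxylic acid on the right, O9 is the hydroxyl oxygen, bound to C1 and the former H4, and O8 is the carbonyl oxygen, with C1 as its one neighbour. Nothing was optimised in a solvent model: the gas-phase geometries are kept, and the energy in such a model is computed on them as they are; barriers are told in electronic energy, at B3LYP-D3(BJ)/def2-SVP; as its zero a barrier has the separated molecules. For this step the calculation gives a barrier of 8.0 kcal/mol in a conductor-like polarizable continuum model of acetonitrile and of 9.0 kcal/mol in the SMD (solvation model based on density) continuum model of acetonitrile; that makes a shift of +1.0 kcal/mol. Among the steps counted for the class, 55 in all, the median of the shifts is +1.4 kcal/mol, and +0.9 kcal/mol to +1.7 kcal/mol is the span of eight in ten; this step is one of the counted; it lies within that span. If a further step of this class is in question, add 1.4 kcal/mol to the value in the conductor-like model of acetonitrile, and the result estimates that step's barrier in the SMD model of acetonitrile, plus or minus 0.5 kcal/mol, the span's greatest distance from the median; such a margin leaves each model's own error aside. Worked through for this step, 8.0 kcal/mol plus 1.4 kcal/mol equals 9.4 kcal/mol, beside 9.0 kcal/mol computed in the SMD model of acetonitrile; the two lie 0.4 kcal/mol apart, inside the margin; with nothing added the gap would be 1.0 kcal/mol.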